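I start with the drawing. Take the 4-cyanophenyl member: the azide is `N#Cc1ccc([N:2]=[N+:7]=[N-:3])cc1` and the alkene is `C[C:4](CC#N)=[CH2:6]`. N2 carries the aryl ring, N7 is the middle nitrogen of the azide with its formal plus charge, and N3 is the bare end nitrogen with its formal minus charge. On the alkene, C4 carries a methyl group and a cyanomethyl group, while C6 is an unsubstituted methylene end.

The reaction as drawn is `N#Cc1ccc([N:2]=[N+:7]=[N-:3])cc1.C[C:4](CC#N)=[CH2:6]>>C[C@@:4]1(CC#N)[N:3]=[N:7][N:2](c2ccc(C#N)cc2)[CH2:6]1`. The nitrogen with the aryl ring goes to the bare end of the alkene, and the bare end of the azide goes to the carbon with the two groups. Two bonds form, N2-C6 and N3-C4. N2-N7 drops to a single bond, and C6-C4 drops to a single bond. The product, `C[C@]1(CC#N)CN(c2ccc(C#N)cc2)N=N1`, holds a five-membered ring of three nitrogens and two carbons. At the transition state, the reacting atoms form a ring of five atoms.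

All five members share the same alkene and the same two new bonds. What changes is one group on the aryl ring attached to N2. Straight across the ring from the carbon bearing N2 sits the cyano group of the member above, the chlorine of `[N-:3]=[N+:7]=[N:2]c1ccc(Cl)cc1` or the fluorine of `[N-:3]=[N+:7]=[N:2]c1ccc(F)cc1`. The 3-fluorophenyl member, `[N-:3]=[N+:7]=[N:2]c1cccc(F)c1`, and the 3-cyanophenyl member, `N#Cc1cccc([N:2]=[N+:7]=[N-:3])c1`, carry their group with one ring carbon between it and the carbon bearing N2. The members sort in two ways: three para and two meta, or two with a cyano group, two with fluorine and one with chlorine. In every case the group sits out on the ring, on no reacting atom.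

What might that one group do to the barrier? The forecaster reasoned that the alkene would act as the electron-rich partner and the azide as the acceptor. It reasoned that a group pulling electron density out of the azide through the aryl ring would lower the azide's empty orbital and bring the barrier down. A group pushing density into the ring should raise the barrier. The forecaster expected that the 4-cyanophenyl member would have the lowest barrier, because a para cyano group should pull through the bonds and by conjugation through the ring. The 3-cyanophenyl member should come next, since a meta cyano group would keep its inductive pull and lose the conjugation. The forecaster judged that fluorine would pull less than cyano and would also donate a lone pair into the ring from the para position. At the meta position that donation should fail to reach the azide, which would put the 3-fluorophenyl member third. The 4-chlorophenyl member was expected fourth, with weak donation and a mild overall pull. The forecaster expected that the 4-fluorophenyl member would have the highest barrier of the five, because para fluorine should give back the most relative to its pull.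

For the energies that come next, unless the sentence names something else, read every energy as electronic energy at ωB97M-V/def2-TZVP on geometries from B3LYP-D3(BJ)/def2-SVP in the gas phase and every barrier as measured from the separated molecules.

The blind forecast that the barriers would rise in the order the 4-cyanophenyl member, the 3-cyanophenyl member, the 3-fluorophenyl member, the 4-chlorophenyl member and the 4-fluorophenyl member stays open: the calculation does not settle it: in rising order of the barrier in electronic energy above the separated molecules at ωB97M-V/def2-TZVP//B3LYP-D3(BJ)/def2-SVP in the gas phase: the 4-fluorophenyl member, 18.9 kcal/mol, and the 4-chlorophenyl member, 19.1 kcal/mol, and the 4-cyanophenyl member, 19.2 kcal/mol, and the 3-cyanophenyl member, 19.3 kcal/mol, and the 3-fluorophenyl member, 19.4 kcal/mol, about the same. Over the five barriers the calculation gives a range of 0.5 kcal/mol between the lowest and the highest value of the barrier in electronic energy above the separated molecules at ωB97M-V/def2-TZVP//B3LYP-D3(BJ)/def2-SVP in the gas phase in the series.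

Now the reaction energies. In rising order of the reaction energy in electronic energy between the separate, relaxed molecules of the two sides at ωB97M-V/def2-TZVP//B3LYP-D3(BJ)/def2-SVP in the gas phase: the 4-cyanophenyl member, -32.5 kcal/mol, and the 3-cyanophenyl member, -32.4 kcal/mol, and the 3-fluorophenyl member, -32.3 kcal/mol, and the 4-chlorophenyl member, -32.0 kcal/mol, and the 4-fluorophenyl member, -31.9 kcal/mol, about the same.

Next come the two new bonds at the saddle point. The two cyano members show 2.14 Å for N2-C6 and 2.14 Å for N3-C4 at the transition state of the 4-cyanophenyl member and 2.14 Å for N2-C6 and 2.14 Å for N3-C4 at the transition state of the 3-cyanophenyl member. The optimised structure of the para fluorine case has 2.14 Å for N2-C6 and 2.14 Å for N3-C4 at the transition state of the 4-fluorophenyl member. N2-C6 at the transition state of the 4-chlorophenyl member, 2.13 Å, and N3-C4, 2.14 Å, are about the same, and N2-C6 at the transition state of the 3-fluorophenyl member, 2.13 Å, and N3-C4, 2.14 Å, are about the same.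

Lengths are one measure, and bond orders are another. For those, by bond order is meant the Wiberg bond order in the IAO basis, at B3LYP-D3(BJ)/def2-SVP.

How far have the two new bonds come at the saddle point? N2-C6 has covered 34% of the way to its product bond order at the transition state of the 4-cyanophenyl member, and N3-C4 has covered 36% of the way to its product bond order. N2-C6 has covered 35% of the way to its product bond order at the transition state of the 3-cyanophenyl member, and N3-C4 has covered 36% of the way to its product bond order. N2-C6 has covered 35% of the way to its product bond order at the transition state of the 4-fluorophenyl member, and N3-C4 has covered 36% of the way to its product bond order. The transition state is early in all five members.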